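Study note on one step, drawn here with its labels: `C/C(C1CCC1)=[C:4]1/[CH2:8][C:7](=O)[O:5]1>>CC(C1CCC1)=[C:4]=[CH2:8].O=[C:7]=[O:5]`.

The forecaster pictured the four-membered lactone ring falling apart at two places at once, with an allene and carbon dioxide coming away. The step drawn here, read from left to right, is a loss of carbon dioxide from a 4-alkylidene beta-lactone to an allene.

Reading the drawing: the ring holds four atoms, C4, C8, C7 and O5. C7 is the carbonyl carbon, and C8 is the methylene carbon between C7 and C4. C4 carries an exocyclic double bond to a carbon that bears a methyl group and a cyclobutyl group. Two ring bonds break, C8-C7 and O5-C4. C8 stays on C4 as the end of the allene, and C7 leaves with O5 and its carbonyl oxygen as carbon dioxide.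

Now the forecast for the height of the barrier. The forecaster reasoned that an ordinary carbon-carbon single bond and an enol-ester type carbon-oxygen bond had to break. It thought the second would be stronger than an ordinary alkoxy bond because of conjugation with the exocyclic double bond. The forecaster argued that forming carbon dioxide would help to drive the step. The barrier should then lie in the range of thermal fragmentations of four-membered rings and not in that of an easy pericyclic shift.

For the lengths, the forecaster argued from charge. Stretching C8-C7 would put negative charge on C8 and spread it over the C4 double bond. The forecaster reasoned that O5 would ease the positive charge on C7. Stretching O5-C4 would instead place positive character on a vinylic carbon, and the forecaster judged that poor. The forecaster expected C8-C7 to be the more advanced bond and clearly stretched. O5-C4 should be only moderately elongated. The forecaster concluded that the transition state should be central, with both bonds partly broken and the product geometry not yet reached.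

Now to the calculation, beginning with the two ends of the step. The level is ωB97M-V/def2-TZVP//B3LYP-D3(BJ)/def2-SVP in the gas phase and the energies are given in electronic energy, unless something else is named; a barrier is counted from the reactant at its lowest located minimum. The two sides of the drawn equation are separated by a reaction energy of 1.2 kcal/mol in electronic energy between the separate, relaxed molecules of the two sides at ωB97M-V/def2-TZVP//B3LYP-D3(BJ)/def2-SVP in the gas phase.

How high is the climb between them? The saddle point stands at a 48.1 kcal/mol barrier in electronic energy above the reactant at its lowest located minimum at ωB97M-V/def2-TZVP//B3LYP-D3(BJ)/def2-SVP in the gas phase. The blind forecast of 38.0 kcal/mol for the barrier in electronic energy above the reactant at its lowest located minimum at ωB97M-V/def2-TZVP//B3LYP-D3(BJ)/def2-SVP in the gas phase was 10.1 kcal/mol too low.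

This saddle point is characterised by a single imaginary frequency of 766i cm-1. The motion in that mode involves both ring bonds: of the stretching of the two breaking bonds in the imaginary mode, C8-C7 makes up 63%, and of the stretching of the two breaking bonds in the imaginary mode, O5-C4 makes up 37%.

Now the ring bonds one at a time, opening with the carbon-carbon bond. The ring starts from C8-C7 measuring 1.53 Å at the reactant end of the path, and the optimised saddle point has C8-C7 measuring 1.78 Å at the transition state. The forecast of 2.15 Å for C8-C7 was 0.37 Å too long.

The carbon-oxygen bond comes next. From O5-C4 measuring 1.42 Å at the reactant end of the path the path runs to O5-C4 measuring 2.18 Å at the transition state. The forecast of 1.85 Å for O5-C4 was 0.33 Å too short.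

That leaves the look of the saddle point. The charges are IAO charges and the bond orders are of Wiberg's kind, in the IAO basis, at B3LYP-D3(BJ)/def2-SVP. The two breaking bonds stand at C8-C7 with a bond order of 0.57 at the transition state and O5-C4 with a bond order of 0.19. Of the remaining ring bonds, the saddle point shows C8-C4 with a bond order of 1.29 and C7-O5 with a bond order of 1.48. Along the path the bonds change in one stage, and along the path O5-C4 changes before C8-C7. On the scale of each bond's whole change, C8-C7 stands at 40% of its change in bond order at the transition state, and O5-C4 stands at 81% of its change in bond order. The two breaking bonds have made 60% of their change in bond order on average. The blind forecast that the transition state would be central does not hold: this is a late transition state.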